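`CS[C:6](=[S:2])[O:8][C@@H:4](C(F)(F)F)[CH3:1]`

A: On C4 sit a trifluoromethyl group and the methyl carbon C1, and O8 ties C4 to C6, which also bears S2 and a methylthio group: `CS[C:6](=[S:2])[O:8][C@@H:4](C(F)(F)F)[CH3:1]>>CS[C:6]([SH:2])=[O:8].FC(F)(F)[CH:4]=[CH2:1]`.

B: What sort of step is that?

A: The step drawn here, read from left to right, is a Chugaev elimination.

B: Which bonds change?

A: H1 goes from C1 to S2, so H1-S2 forms and H1-C1 breaks. C4-O8 breaks as well. C1-C4 rises to a double bond, O8-C6 rises to a double bond, and C6-S2 drops to a single bond. The reacting atoms form a ring of six atoms at the transition state.

B: What would one have said about the climb from the structures alone?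

A: The forecaster reasoned that the carbon-oxygen bond would stretch ahead of the hydrogen transfer. It expected some positive character to build on C4. The trifluoromethyl group should resist that charge and should push the barrier above that of a plain secondary alkyl analogue.

B: And the energy of the whole step?

A: The forecaster mistakenly judged that trading a carbon-oxygen and a carbon-hydrogen bond for a carbon-carbon pi bond and a sulfur-hydrogen bond would be about neutral, though by usual bond energies that trade is clearly uphill. It expected the change of a carbon-sulfur double bond into a carbon-oxygen double bond to be a clear gain. On the forecaster's reasoning, the step should then run downhill on balance.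

B: How do we count from here?

A: For what comes, barriers are counted from the reactant at its lowest located minimum; unless something else is named they are given in electronic energy, in the gas phase, at ωB97M-V/def2-TZVP//B3LYP-D3(BJ)/def2-SVP.

B: How high is the saddle point, then?

A: The calculation places it at a barrier of 48.7 kcal/mol in electronic energy above the reactant at its lowest located minimum at ωB97M-V/def2-TZVP//B3LYP-D3(BJ)/def2-SVP in the gas phase. The blind forecast of 42.0 kcal/mol for the barrier in electronic energy above the reactant at its lowest located minimum at ωB97M-V/def2-TZVP//B3LYP-D3(BJ)/def2-SVP in the gas phase came out 6.7 kcal/mol too low.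

B: Now the other kinds of energy, starting from the zero point.

A: That kind carries a barrier of 44.1 kcal/mol in electronic energy with zero-point energy above the reactant at its lowest located minimum at ωB97M-V/def2-TZVP//B3LYP-D3(BJ)/def2-SVP in the gas phase.

B: Enthalpy next?

A: Here the saddle point shows a barrier of 44.1 kcal/mol in enthalpy above the reactant at its lowest located minimum at ωB97M-V/def2-TZVP//B3LYP-D3(BJ)/def2-SVP in the gas phase.

B: And free energy?

A: The harmonic treatment gives a barrier of 43.9 kcal/mol in free energy (harmonic, 1 atm) above the reactant at its lowest located minimum at ωB97M-V/def2-TZVP//B3LYP-D3(BJ)/def2-SVP in the gas phase.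

B: What does the Grimme treatment of low modes do?

A: It places each vibration's entropy between that of a harmonic oscillator and that of a free rotor, the softer vibrations closer to the rotor, while zero-point energy and enthalpy stay harmonic. With it the saddle point shows a barrier of 44.1 kcal/mol in free energy (low modes after Grimme, 1 atm) above the reactant at its lowest located minimum at ωB97M-V/def2-TZVP//B3LYP-D3(BJ)/def2-SVP in the gas phase.

B: And the other standard state?

A: The harmonic form comes to a barrier of 43.9 kcal/mol in free energy (harmonic, 1 M) above the reactant at its lowest located minimum at ωB97M-V/def2-TZVP//B3LYP-D3(BJ)/def2-SVP in the gas phase. The Grimme form comes to a barrier of 44.1 kcal/mol in free energy (low modes after Grimme, 1 M) above the reactant at its lowest located minimum at ωB97M-V/def2-TZVP//B3LYP-D3(BJ)/def2-SVP in the gas phase.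

B: Where does the step lead?

A: The path shows a 3.2 kcal/mol reaction energy in electronic energy between the minima at the two ends of the path at ωB97M-V/def2-TZVP//B3LYP-D3(BJ)/def2-SVP in the gas phase. The same minima give a 3.8 kcal/mol reaction energy in electronic energy between the minima at the two ends of the path at B3LYP-D3(BJ)/def2-SVP in the gas phase. The products show a 14.3 kcal/mol reaction energy in electronic energy between the separate, relaxed molecules of the two sides at ωB97M-V/def2-TZVP//B3LYP-D3(BJ)/def2-SVP in the gas phase. The blind forecast of -6.0 kcal/mol for the reaction energy in electronic energy between the separate, relaxed molecules of the two sides at ωB97M-V/def2-TZVP//B3LYP-D3(BJ)/def2-SVP in the gas phase came out 20.3 kcal/mol too low.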